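`C[C:3](=[CH2:8])[CH2:7][S@:5](C)=[N:4]C(=O)c1ccccc1Cl`

The sulfur atom S5 of the reactant `C[C:3](=[CH2:8])[CH2:7][S@:5](C)=[N:4]C(=O)c1ccccc1Cl` carries three groups: a methyl group, the methylene carbon C7 and the nitrogen N4, to which it is drawn with a double bond. N4 in turn bears an ortho-chlorobenzoyl group, joined through its carbonyl carbon. C7 is attached to C3, which bears a methyl group and is joined by a double bond to the terminal methylene carbon C8. S5 is drawn with a defined configuration. The product is `C[C:3]([CH2:8][N:4](C(=O)c1ccccc1Cl)[S:5]C)=[CH2:7]`. As drawn, from left to right, this step is a [2,3] rearrangement of an allyl sulfilimine to an N-allyl sulfenamide. The two molecules are isomers. In the reactant, C8 and N4 stand at the two ends of the five-atom chain C8, C3, C7, S5, N4. The bond C8-N4 is new on the product side. The bond C7-S5 is gone. C3-C7 rises to a double bond, and C8-C3 drops to a single bond. The three carbons C8, C3 and C7 form the allyl unit on both sides, attached through C7 to sulfur in the reactant and through C8 to nitrogen in the product. C7 is the terminal methylene carbon of the product, and C8 is a methylene carbon between C3 and N4. The bond between sulfur and nitrogen is drawn double in the reactant and single in the product. N4 is bonded in the product to C8, S5 and the carbonyl carbon, and the drawing of S5 there has no stereo mark. The two levels differ in how the energy is computed, not in the structures: the geometries are those of B3LYP-D3(BJ)/def2-SVP; the comparison is of electronic energies in the gas phase; by reaction energy is meant the difference between the reactant and the product, each at its lowest located minimum. This step's reaction energy is -22.0 kcal/mol at M06-2X/def2-TZVP and -21.4 kcal/mol at ωB97M-V/def2-TZVP: the reaction energy shifts by +0.6 kcal/mol. Among the 70 steps counted for this class, shifts run from +0.4 kcal/mol to +1.8 kcal/mol in eight cases of ten, with a median of +1.2 kcal/mol; this step, one of those counted, lies inside that span. On a further step of the class, the reaction energy at ωB97M-V/def2-TZVP is estimated as the one at M06-2X/def2-TZVP plus 1.2 kcal/mol, allowing 0.8 kcal/mol, as far as that span reaches from the median; it is the shift's spread that the margin measures: how near either level comes to the true value is another matter; 0.8 kcal/mol of margin on a median of 1.2 kcal/mol is more than half: what carries to a further step is the direction of the shift more than its size. Worked on this step, -22.0 kcal/mol plus 1.2 kcal/mol makes -20.8 kcal/mol; the value computed at ωB97M-V/def2-TZVP is -21.4 kcal/mol, 0.6 kcal/mol away, inside the margin; taken over unchanged, the value at M06-2X/def2-TZVP would lie just as far, 0.6 kcal/mol, from the one at ωB97M-V/def2-TZVP.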